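Question: how high is the barrier for the ring closure between `[O-:2][N+:9]#[C:6]Br` and `CC(=O)OC[CH:7]=[C:5](C)C`, and what does its transition state look like?

The forecaster could see the two drawn structures, the list of bonds that change, and the level and medium at which the answer was wanted; it could see no energy, no distance and no bond order. To name the molecules, partner A is `[O-:2][N+:9]#[C:6]Br`, which bears O2, C6 and N9, and partner B is `CC(=O)OC[CH:7]=[C:5](C)C`, which bears C5 and C7. As drawn, C6-C7 forms and O2-C5 forms, and the product `CC(=O)OC[C@@H:7]1[C:6](Br)=[N:9][O:2][C:5]1(C)C` holds a ring of five atoms. C5 bears two methyl groups, C7 bears one hydrogen and the acetoxymethyl arm, and C6 bears the bromine.

The forecaster reasoned that both new bonds would be made in a single pericyclic event with no intermediate. It reasoned that the bromine should bring down the vacant orbital of the dipole, and that the two methyl groups should push up the filled orbital of the alkene. A moderate climb was therefore expected. The forecaster thought that the substitution at C5 would add to this climb, and that bending the linear dipole would add some too. For the geometry, the forecaster argued that the carbon end of the dipole should be its more reactive end, so the carbon-carbon contact was expected to be the tighter of the two. The oxygen end was expected to stay further out from the carbon with the two methyl groups. The forecaster judged that such a pair of distances would be neither reactant-like nor product-like.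

Now the calculation, geometry to begin with. At the saddle point the reacting atoms form a ring of five atoms, and the optimised structure has a C6-C7 distance of 2.31 Å at the transition state. On this carbon-carbon contact, the forecast of 2.20 Å for C6-C7 came out 0.11 Å too short, which counts as a hit. The other closing contact comes out as an O2-C5 distance of 2.44 Å. The forecast of 2.50 Å for O2-C5 came out 0.06 Å too long, which counts as a hit.

For the energy a convention is needed: the level is ωB97M-V/def2-TZVP//B3LYP-D3(BJ)/def2-SVP in the gas phase and the energies are given in electronic energy, unless something else is named; a barrier is counted from the complex of the two partners. The climb to the saddle point amounts to a barrier of 16.4 kcal/mol in electronic energy above the complex of the two partners at ωB97M-V/def2-TZVP//B3LYP-D3(BJ)/def2-SVP in the gas phase. Set against that figure, the blind forecast of 13.0 kcal/mol for the barrier in electronic energy above the complex of the two partners at ωB97M-V/def2-TZVP//B3LYP-D3(BJ)/def2-SVP in the gas phase came out 3.4 kcal/mol too low.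

There remains the question of where the saddle point stands between the two ends of the path. For this purpose bond orders are Wiberg bond orders in the IAO basis and charges are IAO charges, at B3LYP-D3(BJ)/def2-SVP. By that measure C6-C7 stands at 25% of its change in bond order at the transition state, and O2-C5 stands at 18% of its change in bond order. As for the position, the blind forecast that the transition state would be central does not hold: this is an early transition state.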